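What a forecaster could see here was the drawn reaction and the bonds marked to change; no energy and no bond length were in view. The drawn reaction is `Cc1cc(OCCCN2[C@@H]3C[N@@H+:4]([C@:2](Oc4ccccc4)(OC(C)(C)C)[O-:9])C[C@@H]32)ccc1-c1nc2c(C)c(F)ccc2[nH]1.c1[c:7]([nH:10]ccc1)=[O:8]>>Fc1c(c2nc(-c3ccc(OCCCN4[C@@H]5[C@H]4C[N:4]([C@:2]([OH:9])(Oc4ccccc4)OC(C)(C)C)C5)cc3C)[nH]c2cc1)C.[OH:8][c:7]1[n:10]cccc1`. In kind, the step is a proton relay through 2-pyridone that turns a zwitterionic tetrahedral adduct into the neutral one. In the substrate, N4 bears H4 and a positive formal charge, and O9 on C2 bears a negative formal charge. C2 also carries a phenoxy group and a tert-butoxy group. The pyridone bears H10 on N10 and has O8 as a carbonyl oxygen on C7. Two bonds break, N4-H4 and N10-H10, and two form, O9-H10 and H4-O8. H10 moves from N10 to O9, and H4 moves from N4 to O8. In the product, N4 is neutral and O9 is a hydroxyl oxygen on C2. The second product is a hydroxypyridine with the former H4 on O8, and O8-C7 falls to a single bond.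

From these structures alone, the forecaster reasoned that the gas phase would penalise separated charges on nearby atoms. Removing those charges should release much energy. That release should keep the barrier down, and zero-point loss in the stretching modes should reduce it further. The forecaster expected thermal terms to change it only slightly. The two transfers should be concerted but clearly asynchronous. The forecaster reasoned that the naked alkoxide O9 would be a very strong base and that N10-H10 of the pyridone would be fairly acidic. H10 should therefore be the proton that has moved more at the saddle point, with its bond to N10 substantially stretched. O8 was thought to be a weak base until H10 had left. H4 should therefore have moved less, and its bond to N4 should be lengthened only modestly. The forecaster thought that the growing negative charge on the pyridone would pull H4 forward.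

Geometries and energies were taken from a neural network potential, OrbMol v2. For the energies, gas-phase free energy (298 K and 1 atm, low modes after Grimme) is meant, measured from the minimum at the start of the path, except where stated; at the start of the path the molecules form a single complex. For this step the calculation arrives at a barrier that comes to 6.0 kcal/mol. The blind forecast of 3.0 kcal/mol for the barrier lies 3.0 kcal/mol under the calculated value. The barrier rests on one starting conformer.

The two forming bonds come first among the geometries. They show O9-H10 of length 0.99 Å at the path's end and an H4-O8 distance of 0.99 Å at the end of the path. O9-H10 at the saddle, 1.05 Å, is shorter than H4-O8, 1.31 Å. For the bonds, the Wiberg bond orders were computed with GFN2-xTB. Around H10 the calculation returns an O9-H10 bond order of 0.66 at the saddle and an N10-H10 bond order of 0.19. Around H4 stand an H4-O8 bond order of 0.35 and an N4-H4 bond order of 0.53. The two carbon-oxygen bonds come to a C2-O9 bond order of 1.08 and an O8-C7 bond order of 1.30.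

The two breaking bonds remain. The breaking bond on N4 shows an N4-H4 distance of 1.03 Å at the reactant end of the path and an N4-H4 distance of 1.20 Å at the transition state. The guess of 1.15 Å for N4-H4 is 0.05 Å shorter than the calculated value. For the breaking bond on N10, the optimised structures have an N10-H10 separation of 1.04 Å at the start of the path and an N10-H10 distance of 1.53 Å in the transition structure. The forecast of 1.35 Å for N10-H10 is 0.18 Å shorter than the calculated value. The potential aims to copy ωB97M-V in def2-TZVPD. The energy of the saddle point was lowered by three tenths of a kcal/mol, a correction fitted to DFT on related steps.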